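Question: what does "the barrier" of the step below amount to, and how does its number depend on the level of theory?

The step is `COC(=O)[C:3](/[CH:9]=[N:8]/C[Si](C)(C)C)=[N+:4]=[N-:5]>>COC(=O)[c:3]1[cH:9][n:8](C[Si](C)(C)C)[n:5][n:4]1`. The step drawn here, read from left to right, is a ring closure of an alpha-diazoimine to a 1,2,3-triazole.

Start with the left side as drawn. C3 carries the ester group and the diazo group, in which N4 is the nitrogen joined to C3 and N5 is the terminal nitrogen. C3 is also joined to C9, a carbon with one hydrogen. C9 is double-bonded to N8, and N8 carries the trimethylsilylmethyl group. The two ends of this chain are N5 and N8. On the right, N8-N5 forms and closes the ring. The ester group stays on C3 and the trimethylsilylmethyl group stays on N8. The ring of the product, as drawn, has five atoms.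

Three questions are open. How high does the path climb between these two structures? Does that height stay the same when the level of theory is changed on the same geometries? Where, in energy, does the step end?

A barrier becomes a number only once its kind of energy, its zero, its level and its medium are stated. Unless something else is named, an energy here is an electronic energy at ωB97M-V/def2-TZVP on geometries from B3LYP-D3(BJ)/def2-SVP in the gas phase, and a barrier is counted from the reactant at its lowest located minimum. Counted that way, the ring closure has a 9.2 kcal/mol barrier in electronic energy above the reactant at its lowest located minimum at ωB97M-V/def2-TZVP//B3LYP-D3(BJ)/def2-SVP in the gas phase.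

Now keep the geometries and vary the level of theory. The barrier in electronic energy above the reactant at its lowest located minimum in the gas phase, always with the saddle point and the minima on both sides as optimised at B3LYP-D3(BJ)/def2-SVP, comes to 6.8 kcal/mol at B3LYP-D3(BJ)/def2-SVP, 7.2 kcal/mol at B3LYP/6-31G(d), 10.9 kcal/mol at M06-2X/6-311+G(d,p) and 9.2 kcal/mol at ωB97M-V/def2-TZVP.

Each level can also be set against the one that supplied the geometries. On the first comparison, in electronic energy in the gas phase, the change from B3LYP-D3(BJ)/def2-SVP to B3LYP/6-31G(d)//B3LYP-D3(BJ)/def2-SVP moves the barrier, counted from the reactant at its lowest located minimum, by 0.4 kcal/mol, which counts as about the same. The next comparison concerns the same saddle point: in electronic energy in the gas phase, the change from B3LYP-D3(BJ)/def2-SVP to M06-2X/6-311+G(d,p)//B3LYP-D3(BJ)/def2-SVP raises the barrier, counted from the reactant at its lowest located minimum, by 4.1 kcal/mol.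

That leaves the end of the step. The step has a reaction energy of -22.9 kcal/mol in electronic energy between the minima at the two ends of the path at ωB97M-V/def2-TZVP//B3LYP-D3(BJ)/def2-SVP in the gas phase. It also has a reaction energy of -18.5 kcal/mol in electronic energy between the minima at the two ends of the path at B3LYP-D3(BJ)/def2-SVP in the gas phase.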